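What sits on the reacting atoms? The reaction as drawn is `[BH3-:9][NH3+:5].C1CC1[C:6](C1CC1)=[O:8]>>[BH2:9][NH2:5].C1CC1[CH:6](C1CC1)[OH:8]`. B9 bears three hydrogens, H9 among them, and a bond to N5. N5 bears three hydrogens, H5 among them. C6 carries two cyclopropyl rings and a double bond to O8.

Which bonds have to change? As drawn, from left to right, this step is a transfer of two hydrogens from an amine borane to a carbonyl group. B9-H9 and H5-N5 break, and H9-C6 and H5-O8 form. C6-O8 drops to a single bond.

How high should the climb be, judged from the structures alone? The forecaster pictured the hydride H9 and the proton H5 moving in one cyclic transition state. The forecaster reasoned that the cyclopropyl rings would donate electron density into the carbonyl and make C6 less electrophilic. The rings should also hinder the approach of the hydride to C6. Both effects should raise the barrier above that of a small ketone.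

How much energy should the step release? The forecaster reasoned that turning the carbon-oxygen double bond into a carbon-hydrogen and an oxygen-hydrogen bond would drive the step. Breaking the boron-hydrogen and nitrogen-hydrogen bonds would be the price. The cyclopropyl donation should slightly trim the driving force, since it would stabilize the ketone. The alcohol would gain nothing from the rings. The forecaster expected a release of energy overall.

How high is the barrier in the calculation? What follows is electronic energy at ωB97M-V/def2-TZVP on geometries from B3LYP-D3(BJ)/def2-SVP in the gas phase wherever nothing else is named, with each barrier counted from the separated molecules. The saddle point stands at a 9.4 kcal/mol barrier in electronic energy above the separated molecules at ωB97M-V/def2-TZVP//B3LYP-D3(BJ)/def2-SVP in the gas phase. The blind forecast of 24.0 kcal/mol for the barrier in electronic energy above the separated molecules at ωB97M-V/def2-TZVP//B3LYP-D3(BJ)/def2-SVP in the gas phase lies 14.6 kcal/mol over the calculated value.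

What becomes of that barrier as the kind of energy changes? The first correction gives an 8.2 kcal/mol barrier in electronic energy with zero-point energy above the separated molecules at ωB97M-V/def2-TZVP//B3LYP-D3(BJ)/def2-SVP in the gas phase. Next comes a 7.2 kcal/mol barrier in enthalpy above the separated molecules at ωB97M-V/def2-TZVP//B3LYP-D3(BJ)/def2-SVP in the gas phase. Going from electronic energy to free energy (harmonic, 1 atm) at B3LYP-D3(BJ)/def2-SVP in the gas phase raises the barrier, counted from the separated molecules, by 9.9 kcal/mol. The barrier itself stands at a 19.3 kcal/mol barrier in free energy (harmonic, 1 atm) above the separated molecules at ωB97M-V/def2-TZVP//B3LYP-D3(BJ)/def2-SVP in the gas phase.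

What do soft vibrations change? The treatment of low modes after Grimme gives each vibration an entropy between that of a harmonic oscillator and that of a free rotor, closer to the rotor the softer the vibration, while zero-point energy and enthalpy stay harmonic. This treatment gives a 19.6 kcal/mol barrier in free energy (low modes after Grimme, 1 atm) above the separated molecules at ωB97M-V/def2-TZVP//B3LYP-D3(BJ)/def2-SVP in the gas phase.

What does the standard state change? The harmonic treatment now gives a 17.4 kcal/mol barrier in free energy (harmonic, 1 M) above the separated molecules at ωB97M-V/def2-TZVP//B3LYP-D3(BJ)/def2-SVP in the gas phase. The treatment of low modes gives a 17.7 kcal/mol barrier in free energy (low modes after Grimme, 1 M) above the separated molecules at ωB97M-V/def2-TZVP//B3LYP-D3(BJ)/def2-SVP in the gas phase.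

Where does the step lead? The path shows a -4.4 kcal/mol reaction energy in electronic energy between the minima at the two ends of the path at B3LYP-D3(BJ)/def2-SVP in the gas phase. The step records a -7.2 kcal/mol reaction energy in electronic energy between the minima at the two ends of the path at ωB97M-V/def2-TZVP//B3LYP-D3(BJ)/def2-SVP in the gas phase. The calculation adds a -13.5 kcal/mol reaction energy in electronic energy between the separate, relaxed molecules of the two sides at ωB97M-V/def2-TZVP//B3LYP-D3(BJ)/def2-SVP in the gas phase. On the reaction energy, the blind forecast of -10.0 kcal/mol for the reaction energy in electronic energy between the separate, relaxed molecules of the two sides at ωB97M-V/def2-TZVP//B3LYP-D3(BJ)/def2-SVP in the gas phase lies 3.5 kcal/mol over the calculated value.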